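Everything here starts from one furan, `Br[c:7]1o[cH:3][cH:5][cH:2]1`. Bromine sits on C7, right beside the ring oxygen, and C3, on the other side of that oxygen, carries a hydrogen. The partner is an aldehyde with a carbon-carbon double bond, drawn for the trifluoromethyl member as `O=C/[CH:6]=[CH:9]/C(F)(F)F`. Its formyl group sits on C6 and its trifluoromethyl group on C9. The whole change for this member is drawn as `Br[c:7]1o[cH:3][cH:5][cH:2]1.O=C/[CH:6]=[CH:9]/C(F)(F)F>>O=C[C@H:6]1[C@H:3]2O[C@:7](Br)([CH:2]=[CH:5]2)[C@@H:9]1C(F)(F)F`.

Two bonds form: C7-C9 and C3-C6. The carbon that holds the bromine joins the carbon that holds the varied group, and C3 joins the carbon that holds the formyl group. C7-C2 drops to a single bond, C5-C3 drops to a single bond, C2-C5 rises to a double bond, and C9-C6 drops to a single bond. In the product an oxygen bridge spans the new ring, with bromine still on C7. At the transition state the reacting atoms form a ring of six atoms in all four members.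

What changes from member to member is the group on C9. The other three partners are `CO/[CH:9]=[CH:6]/C=O` for the methoxy member, `O=C/[CH:6]=[CH:9]/Cl` for the chloro member and `CC/[CH:9]=[CH:6]/C=O` for the ethyl member. Each group is bonded straight to C9, an atom of the new C7-C9 bond. As drawn they fall into three kinds by the atom that meets C9: carbon in the trifluoromethyl and ethyl members, oxygen in the methoxy member, chlorine in the chloro member.

The forecaster reasoned that the furan would act as a fairly electron-rich diene even with bromine on it, and that the barrier would fall as the alkene grew poorer in electrons. It reasoned that the trifluoromethyl group would pull hardest and reinforce the aldehyde, giving the lowest barrier. Chlorine should come next, as a small group that would withdraw by induction and give a little back. The ethyl group should come above chlorine, as a weak donor that would also take up room at the C7-C9 contact. The methoxy group would give electrons to the alkene and work against the aldehyde, and it was expected to have the highest barrier of the four.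

What follows is electronic energy at ωB97M-V/def2-TZVP on geometries from B3LYP-D3(BJ)/def2-SVP in the gas phase, with each barrier counted from the separated molecules, wherever nothing else is named. The blind forecast that the barriers would rise in the order the trifluoromethyl member, the chloro member, the ethyl member and the methoxy member holds as far as the calculation tells them apart: in rising order of the barrier in electronic energy above the separated molecules at ωB97M-V/def2-TZVP//B3LYP-D3(BJ)/def2-SVP in the gas phase: the trifluoromethyl member, 15.9 kcal/mol; the chloro member, 20.2 kcal/mol, and the ethyl member, 20.5 kcal/mol, about the same; the methoxy member, 25.6 kcal/mol. The span across the four comes to a range of 9.7 kcal/mol between the lowest and the highest value of the barrier in electronic energy above the separated molecules at ωB97M-V/def2-TZVP//B3LYP-D3(BJ)/def2-SVP in the gas phase in the series. Next to it stands a range of 10.7 kcal/mol between the lowest and the highest value of the barrier in electronic energy above the separated molecules at B3LYP-D3(BJ)/def2-SVP in the gas phase in the series.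

Now the reaction energies. In rising order of the reaction energy in electronic energy between the separate, relaxed molecules of the two sides at ωB97M-V/def2-TZVP//B3LYP-D3(BJ)/def2-SVP in the gas phase: the trifluoromethyl member, -16.9 kcal/mol; the chloro member, -14.7 kcal/mol, and the ethyl member, -14.5 kcal/mol, about the same; the methoxy member, -7.2 kcal/mol. Does the reaction energy go along with the barrier here?

Among the four members, in every pair that differs in both, the lower barrier in electronic energy above the separated molecules at ωB97M-V/def2-TZVP//B3LYP-D3(BJ)/def2-SVP in the gas phase goes with the lower reaction energy between the separate, relaxed molecules of the two sides.

Next come the two new bonds at the transition state, beginning with the distances. In rising order of the length of C7-C9 at the transition state: the chloro member, 1.98 Å, and the ethyl member, 1.98 Å, about the same; the trifluoromethyl member, 2.02 Å, and the methoxy member, 2.04 Å, about the same. Does the C7-C9 distance go along with the barrier?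

Among the four members, in two of the four pairs that differ in both, the lower barrier in electronic energy above the separated molecules at ωB97M-V/def2-TZVP//B3LYP-D3(BJ)/def2-SVP in the gas phase goes with the shorter C7-C9 distance at the transition state, in the other two with the longer: the two do not go one way together; in one further pair the barrier differs though that distance does not.

The other distance belongs to C3-C6. In rising order of the length of C3-C6 at the transition state: the methoxy member, 2.17 Å; the trifluoromethyl member, 2.27 Å; the chloro member, 2.32 Å, and the ethyl member, 2.34 Å, about the same. And does that distance go along with the barrier?

Among the four members, in three of the five pairs that differ in both, the lower barrier in electronic energy above the separated molecules at ωB97M-V/def2-TZVP//B3LYP-D3(BJ)/def2-SVP in the gas phase goes with the longer C3-C6 distance at the transition state, in the other two with the shorter: the two do not go one way together.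

Bond orders are Wiberg bond orders in the IAO basis, at B3LYP-D3(BJ)/def2-SVP. How far has each new bond come? C7-C9 has covered 52% of the way to its product bond order at the transition state of the trifluoromethyl member, and C7-C9 has covered 51% of the way to its product bond order at the transition state of the methoxy member. C7-C9 has covered 53% of the way to its product bond order at the transition state of the chloro member, and C7-C9 has covered 54% of the way to its product bond order at the transition state of the ethyl member. For the other new bond, in rising order of the share of its change in bond order that C3-C6 has made at the transition state: the ethyl member, 33%, and the chloro member, 34%, and the trifluoromethyl member, 36%, about the same; the methoxy member, 42%. Setting the two bonds of one member side by side, at the transition state of the trifluoromethyl member, C7-C9 is further along than C3-C6. C7-C9 is further along than C3-C6 at the transition state of the chloro member, and at the transition state of the ethyl member, C3-C6 is less advanced than C7-C9. Along the path, the transition state is central in all four members.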